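`C[Si](C)(C)/[C:5](=[CH:8]/[C:3](C)=[CH2:9])[CH3:2]`

Reading the drawing. C5 carries the trimethylsilyl group and the methyl carbon C2, and it is double-bonded to C8, which bears one hydrogen. C8 is joined to C3. C3 carries a methyl group of its own and a methylene end, C9, double-bonded to it. Along the chain C2, C5, C8, C3, C9 the two double bonds are C5-C8 and C3-C9, and H2 is one of the hydrogens on C2.

The step as drawn: `C[Si](C)(C)/[C:5](=[CH:8]/[C:3](C)=[CH2:9])[CH3:2]>>C[Si](C)(C)[C:5]([CH:8]=[C:3](C)[CH3:9])=[CH2:2]`. Comparing the two sides, H2-C2 breaks and H2-C9 forms, in the same step. C2-C5 rises to a double bond and C8-C3 rises to a double bond, while C5-C8 drops to a single bond and C3-C9 drops to a single bond. C9 ends up as a methyl carbon, C3 then carries two methyl groups, and C2 is a methylene end on C5, the carbon with the trimethylsilyl group. As drawn, from left to right, this step is a [1,5]-sigmatropic hydrogen shift.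

The saddle point and the minima on both sides were optimised at B3LYP-D3(BJ)/def2-SVP in the gas phase, and every other level here is a single point on those geometries. How high is the barrier for this hydrogen shift? How far does that number differ at each of the five other levels? And what happens to the reaction energy across the same levels? What follows is electronic energy at B3LYP-D3(BJ)/def2-SVP in the gas phase, with each barrier counted from the reactant at its lowest located minimum, wherever nothing else is named.

Shifts one at a time, in a fixed order of levels. To begin, from B3LYP-D3(BJ)/def2-SVP to B3LYP/def2-SVP//B3LYP-D3(BJ)/def2-SVP the barrier, counted from the reactant at its lowest located minimum, moves by 0.4 kcal/mol: the two values count as about the same; both barriers are in electronic energy in the gas phase. For a second basis set, from B3LYP-D3(BJ)/def2-SVP to B3LYP-D3(BJ)/6-31G(d)//B3LYP-D3(BJ)/def2-SVP the barrier, counted from the reactant at its lowest located minimum, rises by 1.5 kcal/mol; both barriers are in electronic energy in the gas phase. Now a new name and a new basis set at once: from B3LYP-D3(BJ)/def2-SVP to M06-2X/def2-TZVP//B3LYP-D3(BJ)/def2-SVP the barrier, counted from the reactant at its lowest located minimum, rises by 4.3 kcal/mol; both barriers are in electronic energy in the gas phase. A new name on the old basis set: from B3LYP-D3(BJ)/def2-SVP to PBE0-D3(BJ)/def2-SVP//B3LYP-D3(BJ)/def2-SVP the barrier, counted from the reactant at its lowest located minimum, falls by 1.8 kcal/mol; both barriers are in electronic energy in the gas phase. Last of the five, from B3LYP-D3(BJ)/def2-SVP to ωB97X-D/def2-TZVP//B3LYP-D3(BJ)/def2-SVP the barrier, counted from the reactant at its lowest located minimum, rises by 4.0 kcal/mol; both barriers are in electronic energy in the gas phase.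

Now the barriers themselves, in that same order. Keeping the structures of the saddle point and of the minima on both sides as B3LYP-D3(BJ)/def2-SVP gave them, the barrier in electronic energy above the reactant at its lowest located minimum in the gas phase is 32.6 kcal/mol at B3LYP-D3(BJ)/def2-SVP, 33.0 kcal/mol at B3LYP/def2-SVP, 34.1 kcal/mol at B3LYP-D3(BJ)/6-31G(d), 36.9 kcal/mol at M06-2X/def2-TZVP, 30.8 kcal/mol at PBE0-D3(BJ)/def2-SVP and 36.6 kcal/mol at ωB97X-D/def2-TZVP.

Then the two ends of the path, product against reactant. The geometry's own level comes with a reaction energy of -0.8 kcal/mol at B3LYP-D3(BJ)/def2-SVP in the gas phase, in electronic energy, between the reactant and the product, each at its lowest located minimum. Next in line stands a reaction energy of -0.7 kcal/mol at B3LYP/def2-SVP//B3LYP-D3(BJ)/def2-SVP in the gas phase, in electronic energy, between the reactant and the product, each at its lowest located minimum. The second basis set brings a reaction energy of -0.9 kcal/mol at B3LYP-D3(BJ)/6-31G(d)//B3LYP-D3(BJ)/def2-SVP in the gas phase, in electronic energy, between the reactant and the product, each at its lowest located minimum. After that comes a reaction energy of -0.6 kcal/mol at M06-2X/def2-TZVP//B3LYP-D3(BJ)/def2-SVP in the gas phase, in electronic energy, between the reactant and the product, each at its lowest located minimum. The next entry is a reaction energy of -0.9 kcal/mol at PBE0-D3(BJ)/def2-SVP//B3LYP-D3(BJ)/def2-SVP in the gas phase, in electronic energy, between the reactant and the product, each at its lowest located minimum. The list closes with a reaction energy of -0.7 kcal/mol at ωB97X-D/def2-TZVP//B3LYP-D3(BJ)/def2-SVP in the gas phase, in electronic energy, between the reactant and the product, each at its lowest located minimum.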